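Reading `CC(=O)N(C)[C:1]1=[C:9](C(F)(F)F)[C@@H:7]2CC[C@H:3]1[C:4]2=[O:5]>>CC(=O)N(C)[C:1]1=[CH:3]CC[CH:7]=[C:9]1C(F)(F)F.[C-:4]#[O+:5]` from the left, a trifluoromethyl group sits on C9 and an amide nitrogen sits on C1, with a methyl group and an acetyl group as its further substituents. As drawn, from left to right, this step is a cheletropic loss of carbon monoxide from a cyclic ketone to a diene.

What is the reactant? It is a bridged bicyclic ketone. A six-membered carbon ring runs from C1 through C9, C7, two methylene carbons and C3 back to C1, and the C9-C1 double bond lies within it. The carbonyl carbon C4 spans this ring as a one-atom bridge between C3 and C7, and it carries O5 as its oxygen. C3 and C7 each hold one hydrogen.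

What happens to the bridge? C7-C4 breaks and C3-C4 breaks, and C4 leaves with O5 as carbon monoxide. C4-O5, drawn double in the ketone, is drawn triple in carbon monoxide, with a formal negative charge on C4 and a formal positive charge on O5.

What happens to the bonds of the ring? C7-C9 rises to a double bond, and C1-C3 rises to a double bond. C9-C1 drops to a single bond. C3 and C7 are the two ends of the diene, each with its hydrogen, and C1 and C9 are its two inner carbons, the ones with the nitrogen and the trifluoromethyl group.

Every barrier here is an electronic energy at B3LYP-D3(BJ)/def2-SVP; the structures are the gas-phase ones throughout, and a solvent model is laid on them in single-point calculations; each barrier stands above the reactant at its lowest located minimum. This step's barrier stands at 37.3 kcal/mol in the gas phase and at 38.1 kcal/mol in a conductor-like polarizable continuum model of acetonitrile; that makes a shift of +0.8 kcal/mol. Across the 453 steps counted in this class, a median shift of +1.9 kcal/mol is found, and a span of +1.0 kcal/mol to +2.4 kcal/mol for eight of ten; this step, itself counted, lies below that span. Where a further step of this class comes in, its barrier in the gas phase plus 1.9 kcal/mol stands for the one in the conductor-like model of acetonitrile, plus or minus 0.9 kcal/mol, the span's greatest distance from the median; such a margin leaves the continuum model's own error aside. For the step at hand, 37.3 kcal/mol plus 1.9 kcal/mol gives 39.2 kcal/mol; the barrier computed in the conductor-like model of acetonitrile is 38.1 kcal/mol, so that 1.1 kcal/mol lies between the two, outside the margin; had nothing been added, only 0.8 kcal/mol would lie between the two: this step is served better without the rule.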